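Which bonds have to be made here, and which have to give way? Read them off the drawing: `C[N+:6](=[CH2:1])[N-:5]C(=O)C(F)(F)F.[CH:7]#[CH:2]>>C[N:6]1[CH2:1][CH:7]=[CH:2][N:5]1C(=O)C(F)(F)F`. As drawn, from left to right, this step is a 1,3-dipolar cycloaddition of an azomethine imine to an alkyne. Two bonds form: C1-C7 and N5-C2. Nothing drawn breaks outright, yet C1-N6 drops to a single bond and C7-C2 drops to a double bond. What do you find at the reacting atoms? In the azomethine imine, C1 is a methylene end, double-bonded to N6. N6 bears a methyl group and the formal positive charge. It is joined to N5, which bears the formal negative charge and a trifluoroacetyl group, attached through its carbonyl carbon. And the other molecule? It is acetylene, with C7 and C2 joined by a triple bond and one hydrogen on each carbon. What do you get on the right? A five-membered ring, running N5, N6, C1, C7, C2 and back to N5. Where have the formal charges gone? The product carries none. Every structure stays as optimised in the gas phase; a solvent model changes the energy alone; the zero of every barrier is the separated molecules; every barrier here is an electronic energy at B3LYP-D3(BJ)/def2-SVP. This step has a barrier of 5.4 kcal/mol in the gas phase and one of 9.1 kcal/mol in a conductor-like polarizable continuum model of acetonitrile: a change of +3.7 kcal/mol. Among the steps counted for the class, 187 in all, this change of medium moves the barrier by +3.1 kcal/mol in the median; +1.7 kcal/mol to +5.7 kcal/mol covers eight of ten steps; this step is one of the counted; it lies within that span. For a further step that belongs to this class, add 3.1 kcal/mol to its barrier in the gas phase to estimate the one in the conductor-like model of acetonitrile, plus or minus 2.6 kcal/mol, the span's greatest distance from the median; what the margin covers is the shift's spread among the counted steps, not a model's error; with 2.6 kcal/mol of margin on 3.1 kcal/mol, eight cases of ten share the sign of the shift, while its size runs from +1.7 kcal/mol to +5.7 kcal/mol. With this step's own numbers the rule reads 5.4 kcal/mol plus 3.1 kcal/mol, or 8.5 kcal/mol; the calculation in the conductor-like model of acetonitrile gives 9.1 kcal/mol; the two lie 0.6 kcal/mol apart, inside the margin; without the 3.1 kcal/mol of the rule the gap is 3.7 kcal/mol.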